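Let us begin at the board with what is drawn: `C/[CH:2]=[CH:6]\[CH:8]=[CH2:9].N#Cc1cccc([CH:4]=[O:5])c1>>C[C@@H:2]1[CH:6]=[CH:8][CH2:9][C@@H:4](c2cccc(C#N)c2)[O:5]1`. In the chain C2, C6, C8, C9, we see a methyl group on C2, while C9 is a methylene end. C6 and C8 each carry one hydrogen. In the other molecule, C4 is the aldehyde carbon with O5 as its oxygen, and C4 is attached to a benzene ring that bears a cyano group in the meta position.

Two bonds form, C9-C4 and C2-O5. On the right we read a six-membered ring of O5, C2, C6, C8, C9 and C4, with the methyl group on C2 and the substituted benzene ring on C4. C6-C2 drops to a single bond, and C9-C8 drops to a single bond. C4-O5 drops to a single bond as well, and C8-C6 rises to a double bond.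

The step drawn here, read from left to right, is a hetero-Diels-Alder reaction of a diene with a heterodienophile.

We optimise the saddle point and the minima on both sides at B3LYP-D3(BJ)/def2-SVP. At the saddle point, the reacting atoms form a ring of six atoms, and the shape is endo. Every other level here is a single point on those structures. So what do we ask? How high is the barrier, how much energy does the step release, and what shift does each further level bring?

Unless the sentence names something else, read every energy as electronic energy at B3LYP-D3(BJ)/def2-SVP in the gas phase and every barrier as measured from the separated molecules.

The calculation gives a barrier of 21.1 kcal/mol at B3LYP-D3(BJ)/def2-SVP in the gas phase, in electronic energy, above the separated molecules. For the step as a whole, we have a -24.6 kcal/mol reaction energy at B3LYP-D3(BJ)/def2-SVP in the gas phase, in electronic energy, between the separate, relaxed molecules of the two sides.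

Now we turn to the single points, one level after another. What do we get with M06-2X/def2-TZVP? We write down a barrier of 26.6 kcal/mol at M06-2X/def2-TZVP//B3LYP-D3(BJ)/def2-SVP in the gas phase, in electronic energy, above the separated molecules. Beside it goes a -27.0 kcal/mol reaction energy at M06-2X/def2-TZVP//B3LYP-D3(BJ)/def2-SVP in the gas phase, in electronic energy, between the separate, relaxed molecules of the two sides. What is the shift in the barrier? Set against B3LYP-D3(BJ)/def2-SVP, M06-2X/def2-TZVP//B3LYP-D3(BJ)/def2-SVP raises the barrier, counted from the separated molecules, by 5.5 kcal/mol; both barriers are in electronic energy in the gas phase.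

And with ωB97M-V/def2-TZVP? The board now carries a barrier of 26.7 kcal/mol at ωB97M-V/def2-TZVP//B3LYP-D3(BJ)/def2-SVP in the gas phase, in electronic energy, above the separated molecules. Next to that we note a -27.2 kcal/mol reaction energy at ωB97M-V/def2-TZVP//B3LYP-D3(BJ)/def2-SVP in the gas phase, in electronic energy, between the separate, relaxed molecules of the two sides. That leaves the shift for this last single point. Set against B3LYP-D3(BJ)/def2-SVP, ωB97M-V/def2-TZVP//B3LYP-D3(BJ)/def2-SVP raises the barrier, counted from the separated molecules, by 5.6 kcal/mol; both barriers are in electronic energy in the gas phase.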